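`c1coc([C:4]2=[CH:3][C@@H:10]3[CH:6]=[CH:5][C@H:8]2[CH2:7][CH2:2]3)c1`

Bonds C8-C7 and C10-C2 are the ones to ask about in `c1coc([C:4]2=[CH:3][C@@H:10]3[CH:6]=[CH:5][C@H:8]2[CH2:7][CH2:2]3)c1>>c1coc(-[c:4]2[cH:8][cH:5][cH:6][cH:10][cH:3]2)c1.[CH2:7]=[CH2:2]`: which bonds are broken, and which are made?

The step drawn here, read from left to right, is a retro-Diels-Alder loss of an alkene from a bicyclooctadiene to an arene.

What is the molecule on the left? In `[CH:6]1=[CH:5][C@H:8]2[CH2:7][CH2:2][C@@H:10]1[CH:3]=[C:4]2c1ccco1`, two bridgehead carbons, C8 and C10, are linked by three bridges of two atoms each. One bridge is C4 and C3, joined by a double bond; one is C5 and C6, also joined by a double bond; the third is C7 and C2, joined by a single bond.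

What is gone on the right? C8-C7 and C10-C2 break, and no bond forms between atoms that were unbonded on the left.

What do the two products contain? C7 and C2 make up ethene, `[CH2:7]=[CH2:2]`, and C2-C7 rises to a double bond. C4, C8, C5, C6, C10 and C3 make up the benzene ring of `[cH:6]1[cH:5][cH:8][c:4](-c2ccco2)[cH:3][cH:10]1`. In that ring, C8-C5, C8-C4, C6-C10 and C10-C3 gain double-bond character, while C5-C6 and C3-C4 give up part of theirs.

What sits at the reacting atoms? C8 and C10 carry one hydrogen each, C7 and C2 two each. C4 carries the furan ring, through the furan carbon next to the oxygen. C4 is bonded to C8 and C3, so C8 is the one bridgehead directly beside it.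

All energies are electronic energies in the gas phase; both levels are run on one set of geometries, from B3LYP-D3(BJ)/def2-SVP; by reaction energy is meant the difference between the separate, relaxed molecules of the two sides.

This step's reaction energy is -1.4 kcal/mol at B3LYP-D3(BJ)/def2-SVP and -7.2 kcal/mol at B3LYP-D3(BJ)/def2-TZVP: the reaction energy shifts by -5.8 kcal/mol.

For this class (174 counted steps), the median shift is -6.1 kcal/mol and eight of ten fall between -6.5 kcal/mol and -5.8 kcal/mol; this step, one of those counted, lies at the upper end of that span.

Given a further step of the class, take 6.1 kcal/mol off its reaction energy at B3LYP-D3(BJ)/def2-SVP to estimate the one at B3LYP-D3(BJ)/def2-TZVP; 0.4 kcal/mol is the margin, as far as that span reaches from the median; the margin tells how well the one level can stand in for the other in this class, not how accurate either is.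

Worked on this step, -1.4 kcal/mol less 6.1 kcal/mol makes -7.5 kcal/mol, against -7.2 kcal/mol at B3LYP-D3(BJ)/def2-TZVP, 0.3 kcal/mol away, inside the margin; without the median shift the two values lie 5.8 kcal/mol apart. B3LYP-D3(BJ)/def2-TZVP puts this step's reaction energy too low: on the same geometries ωB97M-V/def2-TZVP gives +2.4 kcal/mol. Whether the step is uphill or downhill therefore depends on the level.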